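Student: How do I judge, from the structures alone, how high the barrier of this fragmentation is and what its saddle point looks like?

Let me set the problem properly. The reaction is `C=[C:3]([O:5][CH2:9]C)[NH:4]N>>C[CH2:9][NH:4]N.C=[C:3]=[O:5]`. Wanted are the barrier and the three distances C9-N4, C9-O5 and N4-C3 at the transition state. On the convention: barriers are counted from the reactant as the data set optimised it on its own; unless something else is named they are given in electronic energy, in the gas phase, at B3LYP-D3/TZVP. The energies are the RGD1 data set's own, at B3LYP-D3/TZVP; the set assigned the saddle point to this reaction with a trained classifier and reports no path followed from it at a DFT level; bond orders and charges are ours, at B3LYP-D3(BJ)/def2-SVP on the data set's geometries.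

Now the solution, and we begin with the drawings. In the reactant `C=[C:3]([NH:4]N)[O:5][CH2:9]C`, the carbon C3 carries three things: a terminal methylene group by a double bond, the ethoxy oxygen O5 and the hydrazino nitrogen N4. The ethyl group hangs on O5 by its methylene carbon C9. The products are `C[CH2:9][NH:4]N` and `C=[C:3]=[O:5]`. Set the two sides next to each other and the bookkeeping is plain. C9-N4 forms. C9-O5 breaks. N4-C3 breaks. C3-O5 is drawn single in the reactant and rises to a double bond in the product. The reacting atoms C3, O5, C9 and N4 make a ring of four atoms at the saddle point, and one corner of that ring is a saturated carbon held between two heteroatoms.

What would a solver without a computer make of this? The forecaster reasoned that a saturated carbon handed over inside so small a ring must keep its old and new partners on the same side. It reasoned that alkyl transfer would prefer an open backside approach, so the angle at the migrating carbon should be costly. The forecaster thought that the nucleophilic nitrogen and the oxygen lone pair feeding into the new double bond would help somewhat, but that they could not remove the cost of the four-membered arrangement. For the two bonds at the migrating carbon, the forecaster expected lengths typical of partial bonds to a transferring saturated carbon.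

How high is the climb? The calculation gives a barrier of 62.3 kcal/mol in electronic energy at B3LYP-D3/TZVP in the gas phase (above the reactant as the data set optimised it on its own). On the height of the barrier, the blind forecast of 52.0 kcal/mol for the barrier in electronic energy at B3LYP-D3/TZVP in the gas phase (above the reactant as the data set optimised it on its own) came out 10.3 kcal/mol too low. For the energy balance of the two sides the calculation gives a reaction energy of 11.7 kcal/mol in electronic energy at B3LYP-D3/TZVP in the gas phase (between the molecules of the two sides, each as the data set optimised it on its own). For the back reaction, ketene and ethylhydrazine recombining, it gives a reverse barrier of 50.6 kcal/mol in electronic energy at B3LYP-D3/TZVP in the gas phase (above the separate products, each as the data set optimised it on its own).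

Where do the atoms stand at the saddle point? The optimised geometry shows lengths of 2.28 Å for C9-N4 and 2.21 Å for C9-O5 and 1.46 Å for N4-C3 at the transition state. On the new bond to nitrogen, the forecast of 2.10 Å for C9-N4 came out 0.18 Å too short. On the bond to oxygen, the forecast of 1.98 Å for C9-O5 came out 0.23 Å too short.

How far has each bond come? A word on the measure: bond orders are Wiberg bond orders in the IAO basis and charges are IAO charges, at B3LYP-D3(BJ)/def2-SVP on the data set's geometries. For the two bonds at the migrating carbon the analysis gives a C9-N4 bond order of 0.33 at the transition state and a C9-O5 bond order of 0.32. As shares of the whole change, C9-N4 has made 33% of its change in bond order, and C9-O5 has made 65% of its change in bond order. The third bond of the ring is N4-C3, and here N4-C3 has made 14% of its change in bond order. Set against the carbon-oxygen bond that breaks, the bond order of C9-O5 at the transition state, 0.32, is smaller than that of N4-C3, 0.94. The remaining ring bond shows a C3-O5 bond order of 1.32 at the transition state. On the position of the saddle point between the two sides: the transition state is early.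

In short: a barrier of 62.3 kcal/mol in electronic energy at B3LYP-D3/TZVP in the gas phase (above the reactant as the data set optimised it on its own); C9-N4 at 2.28 Å and C9-O5 at 2.21 Å and N4-C3 at 1.46 Å at the transition state.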